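The drawing `[CH:5]#[N+:4][CH2-:9].COC[C:8]#[C:3]C>>COC[C:8]1=[C:3](C)[CH2:9][N:4]=[CH:5]1` places a methoxymethyl group on C8 and a methyl group on C3, the two carbons of the triple bond in `C[C:3]#[C:8]COC`. The step drawn here, read from left to right, is a 1,3-dipolar cycloaddition of a nitrile ylide to an alkyne. In the ylide `[CH:5]#[N+:4][CH2-:9]`, C5 bears one hydrogen and is joined to N4 by a triple bond, N4 bears the formal positive charge, and C9 is a methylene end with the formal negative charge. Two bonds form: C5-C8 links the ylide's hydrogen-bearing carbon to the alkyne carbon with the methoxymethyl group, and C9-C3 links the methylene end to the alkyne carbon with the methyl group. The product `COC[C:8]1=[C:3](C)[CH2:9][N:4]=[CH:5]1` has a new five-membered ring, neutral as drawn, with C8-C3 now a double bond and a carbon-nitrogen double bond at C5. Geometries from B3LYP-D3(BJ)/def2-SVP; on them electronic energies in the gas phase, barriers from the complex of the two partners. From B3LYP-D3(BJ)/def2-SVP to B3LYP-D3(BJ)/def2-TZVP this step's barrier goes from 10.8 kcal/mol to 11.3 kcal/mol: by +0.5 kcal/mol. That move has a median of +0.4 kcal/mol in its class (61 steps computed alike) and runs from -0.1 kcal/mol to +0.6 kcal/mol in eight of ten: this step lies inside that span. The class's median move is small, +0.4 kcal/mol, so it is the allowance that counts; for a next step computed alike, put the B3LYP-D3(BJ)/def2-TZVP barrier at the B3LYP-D3(BJ)/def2-SVP barrier plus the class's median, allowance 0.5 kcal/mol: no fewer than eight of ten counted steps lay within the allowance. The bare distance between this step's two barriers is 0.5 kcal/mol; the sum comes to 11.2 kcal/mol with the median, 0.1 kcal/mol away: within the allowance. This step is itself among the 61 steps counted.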